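Exam question: follow the step `CCC[c:5]1nc[cH:3][n:4][n:8]1.C1CC1[C:7]#[CH:1]>>CCC[c:5]1nc[cH:3][cH:1][c:7]1C1CC1.[N:4]#[N:8]` from the reactant end of its path to the product end, and say where the transition state lies and in what order the bonds change.

Answer: C5-C7 and C3-C1 have to form, and C5-N8 and N4-C3 have to break. The ring of `CCC[c:5]1nc[cH:3][n:4][n:8]1` is six-membered and holds three nitrogen atoms. N4 and N8 are neighbours in it, C5 bears the propyl group and is bonded to N8, and C3 bears a hydrogen and is bonded to N4. In `[CH:1]#[C:7]C1CC1` the triple bond joins C7, which bears the cyclopropyl group, to C1, which bears a hydrogen. The two new bonds tie C7 to C5 and C1 to C3. N4 and N8 leave as `N#N`. What stays is `CCCc1ncccc1C1CC1`, a six-membered ring with one nitrogen atom.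

As drawn, from left to right, this step is a Diels-Alder reaction of a triazine or pyridazine with an alkyne in which dinitrogen leaves in the same kinetic step. From the saddle point the path followed at this level leads down to the aromatic ring and dinitrogen and passes the bicyclic adduct's geometry without stopping at a minimum.

For what comes next, by bond order is meant the Wiberg bond order in the IAO basis, by charge the IAO charge. Throughout, energies are given in electronic energy at B3LYP-D3(BJ)/def2-SVP in the gas phase and a barrier is counted from the complex of the two partners, unless something else is named.

The path is read from the reactant end. Take the pairs C5 and C7, C3 and C1, and the ring bonds C5-N8 and N4-C3: at 1% of the stretch of the path in which the bonds change, the electronic energy at B3LYP-D3(BJ)/def2-SVP in the gas phase is 19.3 kcal/mol above the complex of the two partners, with C5-C7 at 2.62 Å (bond order 0.07), C3-C1 at 2.41 Å (0.10), C5-N8 at 1.35 Å (1.37), N4-C3 at 1.34 Å (1.42).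

Where does the transition state lie? 17% of the stretch of the path in which the bonds change lies before the transition state. The saddle point stands at a 27.6 kcal/mol barrier in electronic energy above the complex of the two partners at B3LYP-D3(BJ)/def2-SVP in the gas phase, and beside it stands a 29.2 kcal/mol barrier in electronic energy above the complex of the two partners at ωB97M-V/def2-TZVP//B3LYP-D3(BJ)/def2-SVP in the gas phase.

How far have C5-C7, C3-C1, C5-N8 and N4-C3 come at that saddle point? At the transition state the four forming and breaking bonds stand, on average, at 20% of their change in bond order; under 40% counts as early and over 60% as late, so it is early; the per cent of the stretch measures something else, the place on the way. How do the two bonds that break compare there? At the transition state, N4-C3 and C5-N8 are about equally far along. And how does C5-N8 stand against the new bond at C3? At the transition state, C5-N8 is less advanced than C3-C1. And C5-C7 against N4-C3? At the transition state, C5-C7 and N4-C3 are about equally far along.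

The path runs in two stages through a single transition state, with no minimum between them. Do the bonds change together or one after the other? Along the path C3-C1 changes before C5-N8, and along the path C5-C7 changes before C5-N8. And N4-C3, the other bond that breaks? Along the path C3-C1 changes before N4-C3, and along the path N4-C3 lags behind C5-C7. Do the two breaking bonds go one after the other? Along the path N4-C3 and C5-N8 change together. Where along the stretch does each bond stand at the middle of its change? C3-C1 reaches half of its change at 26% of the stretch of the path in which the bonds change, and C5-C7 reaches half of its change at 35% of that stretch. C5-N8 reaches half of its change at 68% of that stretch, and N4-C3 reaches half of its change at 67% of that stretch.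

Turn now to the ring around C5 and C3, with C5-N8 and N4-C3 in view: at 99% of the stretch of the path in which the bonds change, the electronic energy at B3LYP-D3(BJ)/def2-SVP in the gas phase is 62.4 kcal/mol below the complex of the two partners, with C5-C7 at 1.43 Å (bond order 1.26), C3-C1 at 1.41 Å (1.36), C5-N8 at 2.27 Å (0.10), N4-C3 at 2.32 Å (0.09).

At 99% of that stretch the path is not yet at its end: the energy there lies 29.3 kcal/mol above the minimum at the product end of the path. The calculation gives a reaction energy of -91.7 kcal/mol in electronic energy between the minima at the two ends of the path at B3LYP-D3(BJ)/def2-SVP in the gas phase.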